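`Cl[C:5]1=[CH:4][CH:7]=[CH:9]CC1.NC(=O)[CH:6]=[CH2:8]`

Six carbon atoms, C5, C4, C7, C9, C8 and C6, make up the ring in which every bond of this step changes. Four of them come from the diene `Cl[C:5]1=[CH:4][CH:7]=[CH:9]CC1`, where C5 bears the chlorine. The other two come from the alkene `[CH2:8]=[CH:6]C(N)=O`, where C6 bears the amide group and C8 is the methylene end.

Which bonds are made? C5-C6 forms and C9-C8 forms, and these two new bonds tie the alkene across the ends of the diene. The result is the bicyclic product `NC(=O)[C@H]1C[C@H]2C=C[C@]1(Cl)CC2`.

What becomes of the double bonds? C5-C4 drops to a single bond, C7-C9 drops to a single bond, and C6-C8 drops to a single bond. C4-C7 rises to a double bond, the only one left among the six carbons.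

What shape does the saddle point have? The reacting atoms form a ring of six atoms there, the diene is s-cis, and the approach is endo. This saddle point and the minima on both sides were optimised at B3LYP-D3(BJ)/def2-SVP; the remaining levels are single points on those structures.

What convention do the energies follow? Throughout, the level is B3LYP-D3(BJ)/def2-SVP in the gas phase and the energies are given in electronic energy, unless something else is named; a barrier is counted from the separated molecules.

How high is the barrier at each level? In the calculation, with the saddle point and the minima on both sides kept as optimised at B3LYP-D3(BJ)/def2-SVP, the barrier in electronic energy above the separated molecules in the gas phase comes to 8.7 kcal/mol at B3LYP-D3(BJ)/def2-SVP, 7.2 kcal/mol at PBE0-D3(BJ)/def2-SVP and 16.4 kcal/mol at ωB97M-V/def2-TZVP.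

What is the energy of the whole step? The geometry's own level yields a -37.6 kcal/mol reaction energy in electronic energy between the separate, relaxed molecules of the two sides at B3LYP-D3(BJ)/def2-SVP in the gas phase. Next stands a -47.2 kcal/mol reaction energy in electronic energy between the separate, relaxed molecules of the two sides at PBE0-D3(BJ)/def2-SVP//B3LYP-D3(BJ)/def2-SVP in the gas phase. The third value is a -38.5 kcal/mol reaction energy in electronic energy between the separate, relaxed molecules of the two sides at ωB97M-V/def2-TZVP//B3LYP-D3(BJ)/def2-SVP in the gas phase.

How does each barrier stand against that of the geometry's own level? Going from B3LYP-D3(BJ)/def2-SVP to PBE0-D3(BJ)/def2-SVP//B3LYP-D3(BJ)/def2-SVP, in electronic energy in the gas phase, lowers the barrier, counted from the separated molecules, by 1.5 kcal/mol. For the remaining level, going from B3LYP-D3(BJ)/def2-SVP to ωB97M-V/def2-TZVP//B3LYP-D3(BJ)/def2-SVP, in electronic energy in the gas phase, raises the barrier, counted from the separated molecules, by 7.6 kcal/mol.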